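I start at the reactant end of the path and read the two molecules as drawn. The step is `[N-:5]=[N+:1]=[O:7].C/[CH:6]=[CH:2]\OC(F)(F)F>>C[C@@H:6]1[N:5]=[N:1][O:7][C@@H:2]1OC(F)(F)F`. As drawn, from left to right, this step is a 1,3-dipolar cycloaddition of nitrous oxide to an alkene.

I take nitrous oxide atom by atom. N1 is the central atom and carries the formal plus charge. N5 is one terminus and carries the formal minus charge. O7 is the other terminus, double-bonded to N1. Now the alkene. C6 carries the methyl group. C2 carries the oxygen of the trifluoromethoxy group. C2 and C6 share the double bond.

Now the right-hand side. O7 is bonded to C2 and N5 is bonded to C6, so two bonds form: O7-C2 and N5-C6. C2-C6 drops to a single bond. O7-N1 drops to a single bond. The product holds a ring of five atoms, with a nitrogen-nitrogen double bond in it. That settles the drawing, and I move on.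

I need my terms fixed now. Energies are given in electronic energy at B3LYP-D3(BJ)/def2-SVP in the gas phase and a barrier is counted from the complex of the two partners, unless something else is named. Bond orders are Wiberg bond orders in the IAO basis and charges are IAO charges.

I watch O7-C2 and N5-C6 along the path. 2% of the way along the stretch of the path in which the bonds change, the electronic energy at B3LYP-D3(BJ)/def2-SVP in the gas phase lies 15.4 kcal/mol above the complex of the two partners; O7-C2 measures 2.47 Å (bond order 0.05), N5-C6 measures 2.42 Å (0.06).

Where does the transition state lie? The transition state is reached at 42% of the stretch of the path in which the bonds change. How far have the bond changes come there? Judged by how far the bond changes have come at the transition state, 39% on average (under 40% early, over 60% late), the transition state is early; the per cent of the stretch says where it lies on the way, which is another measure. How high does the path stand at that point? Here the calculation gives a barrier of 28.7 kcal/mol in electronic energy above the complex of the two partners at B3LYP-D3(BJ)/def2-SVP in the gas phase. Right beside it stands a barrier of 33.1 kcal/mol in electronic energy above the complex of the two partners at ωB97M-V/def2-TZVP//B3LYP-D3(BJ)/def2-SVP in the gas phase.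

I commit to that barrier and turn to the two new bonds. Do N5-C6 and O7-C2 change together or one after the other? Along the path N5-C6 changes before O7-C2. N5-C6 reaches half of its change at 44% of the stretch of the path in which the bonds change. O7-C2 reaches half of its change at 60% of that stretch. The path runs in one stage. Which of the two new bonds has come further at the transition state? At the transition state, N5-C6 is further along than O7-C2.

I go back to O7-C2 and N5-C6 at the transition state. 42% of the way along the stretch of the path in which the bonds change, the electronic energy at B3LYP-D3(BJ)/def2-SVP in the gas phase lies 28.7 kcal/mol above the complex of the two partners; O7-C2 measures 2.12 Å (bond order 0.30), N5-C6 measures 1.98 Å (0.45). The point at 42% of that stretch is not the path's end: its energy stands 35.6 kcal/mol above the minimum at the product end of the path. The calculation gives a reaction energy of -6.9 kcal/mol in electronic energy between the minima at the two ends of the path at B3LYP-D3(BJ)/def2-SVP in the gas phase.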